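`CCC[CH2:6][CH2:5][S@:9](C)=[O:4]`

S9 carries a methyl group, the oxygen O4 and the methylene carbon C5, and C5 is the end of a straight chain of five carbons; next along it stands C6, a second methylene, with H6, one further hydrogen and a propyl chain on it: `CCC[CH2:6][CH2:5][S@:9](C)=[O:4]>>CCC[CH:6]=[CH2:5].C[S:9][OH:4]`. As drawn, from left to right, this step is a sulfoxide syn elimination.

The left side is one neutral molecule, pentyl methyl sulfoxide, with no formal charge drawn on any atom and with S9 drawn as a stereocentre. It has three groups on sulfur, two hydrogens on each of C5 and C6, and no ring. Follow the bonds from O4 and the path runs through S9, C5 and C6 to H6, four bonds, with O4 and H6 at its two ends. On the left those two atoms share no bond. The right side joins them: H6-O4 forms. H6-C6 breaks, and C5-S9 breaks. C6-C5, a single bond on the left, rises to a double bond, and S9-O4 drops from a double bond to a single bond. The methyl group and O4 stay on S9, the propyl chain stays on C6, and the two hydrogens on C5 stay there too; nothing in the propyl chain or the methyl group changes its bonds.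

The step splits the one molecule in two. New on the carbon side is the double bond of the alkene `[CH2:5]=[CH:6]CCC`: C5 is now a methylene end, and C6 bears one hydrogen and the propyl chain. New on the sulfur side is the hydroxyl group of the sulfenic acid `C[S:9][OH:4]`, where S9 bears the methyl group and O4, and O4 bears the former H6.

Both barriers count from the reactant at its lowest located minimum, at B3LYP-D3(BJ)/def2-SVP, with geometries and harmonic frequencies of that level, as an ideal gas at 298.15 K and 1 atm; in this class one molecule passes through the saddle point. The Gibbs free energy of activation is the electronic barrier plus the changes in zero-point energy and thermal enthalpy, plus the entropy term, which is minus the temperature times the change in entropy. In electronic energy 25.3 kcal/mol, in free energy 20.1 kcal/mol: this reaction's correction comes to -5.2 kcal/mol. One molecule keeps its translation and nearly all its rotation: the entropy term alone comes to -1.0 kcal/mol. Over 66 counted reactions of the class: a median of -4.0 kcal/mol, -4.8 kcal/mol to -3.1 kcal/mol for four in five; here it lies under that range. A margin of 0.9 kcal/mol around the electronic barrier less 4.0 kcal/mol took in at least four in five of these reactions: keep it for a further reaction. 25.3 kcal/mol less 4.0 kcal/mol leaves 21.3 kcal/mol; computed: 20.1 kcal/mol; the gap, 1.2 kcal/mol, lies outside the margin. On the same geometries the more reliable ωB97M-V/def2-TZVP gives this step an electronic barrier of 36.1 kcal/mol.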